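What has to happen to the bonds in `FC(F)(F)[C:8]1=[C:7](Cl)[C@H:6]2CC[C@@H:1]1[C:3]2=[O:2]>>[O+:2]#[C-:3].FC(F)(F)[C:8]1=[CH:1]CC[CH:6]=[C:7]1Cl`, and how high is the barrier of this step?

Two bonds have to break, C6-C3 and C1-C3, and no two atoms become bonded that were apart in the reactant; the bonds to be made are added bonds between atoms already joined, at C6-C7, C8-C1 and C3-O2. As drawn, from left to right, this step is a cheletropic loss of carbon monoxide from a cyclic ketone to a diene.

Take the ketone as drawn. It is a bridged bicycle with seven carbons in its skeleton. C1 and C6 are the two bridgeheads, and each bears one hydrogen. Three bridges join them: the carbonyl carbon C3 on its own, two methylene carbons, and the two alkene carbons C7 and C8. C8 is bonded to C1 and bears the trifluoromethyl group. C7 is bonded to C6 and bears the chlorine atom. Neither alkene carbon has a hydrogen.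

C3 has three neighbours: C1, C6 and O2. Once C6-C3 and C1-C3 break, O2 is its one remaining partner, and the pair leaves as carbon monoxide. C3-O2 is a double bond in the ketone and a triple bond in the drawn product, with a positive formal charge on O2 and a negative one on C3.

The six-membered ring of C1, C8, C7, C6 and the two methylene carbons stays behind as `FC(F)(F)[C:8]1=[CH:1]CC[CH:6]=[C:7]1Cl`. In it, C6-C7 rises to a double bond, C8-C1 rises to a double bond, and C7-C8 drops to a single bond. C1 and C6 are now alkene carbons, each still bearing its hydrogen.

Geometries from B3LYP-D3(BJ)/def2-SVP; on them electronic energies in the gas phase, barriers from the reactant at its lowest located minimum. This step's barrier reads 34.5 kcal/mol at B3LYP-D3(BJ)/def2-SVP and 31.5 kcal/mol at B3LYP-D3(BJ)/def2-TZVP, a move by -3.0 kcal/mol. The class's own record, 378 steps computed alike: a median move of -3.5 kcal/mol, eight of ten from -4.0 kcal/mol to -2.7 kcal/mol: this step lies inside that span. The barrier at B3LYP-D3(BJ)/def2-SVP with the class's median added came within 0.8 kcal/mol of the barrier at B3LYP-D3(BJ)/def2-TZVP in eight of ten or more of these steps: allow for as much on a next step of the class. This step's own sum, 31.0 kcal/mol, misses its barrier at B3LYP-D3(BJ)/def2-TZVP by 0.5 kcal/mol: within the allowance.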